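Begin at the reactant end of the path, with two separate molecules and every bond still as drawn in them. The reaction as drawn is `O=C(C(F)(F)F)[C:1]#[N+:5][S-:4].C[C:2](c1c(F)c(F)c(F)c(F)c1F)=[O:9]>>C[C@@:2]1(c2c(F)c(F)c(F)c(F)c2F)[S:4][N:5]=[C:1](C(=O)C(F)(F)F)[O:9]1`.

On the left stands `O=C([C:1]#[N+:5][S-:4])C(F)(F)F`. Its carbon C1 has a triple bond to N5, N5 carries a formal plus charge, and S4 at the end of the chain carries a formal minus charge. C1 also holds a carbonyl group, and that carbonyl carbon bears a trifluoromethyl group. The other partner, `C[C:2](=[O:9])c1c(F)c(F)c(F)c(F)c1F`, is a ketone. Its carbon C2 has a double bond to O9 and holds a methyl group and a benzene ring with five fluorines on it.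

Now read the product side, `C[C@:2]1(c2c(F)c(F)c(F)c(F)c2F)[O:9][C:1](C(=O)C(F)(F)F)=[N:5][S:4]1`. Two bonds form: C1-O9 joins the chain carbon to the ketone oxygen, and S4-C2 joins the sulfur to the ketone carbon. O9-C2 drops to a single bond. C1-N5, a triple bond on the left, is drawn double on the right. The formal charges on N5 and S4 are gone from the drawing. The product holds a new five-membered ring of one sulfur, one nitrogen, one oxygen and two carbons. C2 now holds four different groups, and the drawing gives it one fixed handedness. The carbonyl group with its trifluoromethyl group stays as drawn, as a side group on C1.

As drawn, from left to right, this step is a 1,3-dipolar cycloaddition of a nitrile sulfide to a carbonyl group.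

A chemist who wants this ring needs to know what the path looks like in energy and in bond distances. Bond orders are Wiberg bond orders in the IAO basis. What follows is electronic energy at B3LYP-D3(BJ)/def2-SVP in the gas phase, with each barrier counted from the complex of the two partners, wherever nothing else is named. The path has a single stage.

The atoms to watch are the pairs C1 with O9 and S4 with C2. For these pairs, at 3% of the stretch of the path in which the bonds change, the electronic energy at B3LYP-D3(BJ)/def2-SVP in the gas phase is 7.4 kcal/mol above the complex of the two partners, with C1-O9 at 2.33 Å (bond order 0.06), S4-C2 at 3.08 Å (0.06).

Where does the transition state lie on this stretch? The transition state is reached at 40% of the stretch of the path in which the bonds change. How high is it? The climb comes out as a barrier of 13.7 kcal/mol at B3LYP-D3(BJ)/def2-SVP in the gas phase, in electronic energy, above the complex of the two partners. Beside it stands a barrier of 15.5 kcal/mol at ωB97M-V/def2-TZVP//B3LYP-D3(BJ)/def2-SVP in the gas phase, in electronic energy, above the complex of the two partners. How far have the bond changes come at that point? Judged by how far the bond changes have come at the transition state, 31% on average (under 40% early, over 60% late), the transition state is early; the per cent of the stretch says where it lies on the way, which is another measure.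

Back to the pairs C1-O9 and S4-C2: at 51% of the stretch of the path in which the bonds change, the electronic energy at B3LYP-D3(BJ)/def2-SVP in the gas phase is 11.3 kcal/mol above the complex of the two partners, with C1-O9 at 1.68 Å (bond order 0.60), S4-C2 at 2.70 Å (0.36).

From the point at 51% of that stretch the energy has 29.5 kcal/mol yet to fall to the minimum at the product end of the path. The calculation gives a reaction energy of -18.2 kcal/mol at B3LYP-D3(BJ)/def2-SVP in the gas phase, in electronic energy, between the minima at the two ends of the path. This step's reaction energy is better taken from ωB97M-V/def2-TZVP, which on the same geometries gives -29.7 kcal/mol.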